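How high is the barrier that stands between this aryl radical and its new ring? Here is the step as drawn: `CC1(CCC[C@]23[C@H]1C[C@@H](c1c3cc(O)c(OC[CH:9]=[CH2:5])[c:3]1)OC2)C>>C1[C@]23[C@@H](C[C@@H](c4[c:3]5c(c(O)cc42)OC[CH:9][CH2:5]5)O1)C(CCC3)(C)C`. As drawn, the step is a six-membered ring closure by an aryl radical on an allyl group.

Read the two sides with me. In the reactant the open valence sits on C3, a carbon of the benzene ring. One neighbour of C3 carries the ether oxygen of the allyl group, and the next ring carbon along carries a hydroxy group. The other neighbour of C3 is a ring carbon bonded to a bridge carbon that bears an oxygen. The terminal methylene of the allyl group, C5, is joined by a double bond to C9, and C9 also carries the methylene bound to the ether oxygen.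

What has to change? C5-C3 forms, C5-C9 turns into a single bond, and in the product the unpaired electron stands on C9. So you have two questions. How close do C5 and C3 come at the transition state, and how far has C5-C9 stretched there?

You begin with the double bond, C5-C9 at 1.32 Å at the reactant end. Now the saddle point. The computation yields C5-C3 measuring 2.34 Å at the transition state, with C5-C9 of length 1.34 Å at the saddle point. And the product? There you see C5-C3 at 1.51 Å at the path's product end, with C5-C9 measuring 1.48 Å at the product end of the path.

Now back to the opening question. For the energies, barriers count from the minimum on the reactant side, as gas-phase free energy (298 K and 1 atm, low modes after Grimme). Energies and coordinates stem from OrbMol v2 (a neural network potential). For the ring closure the calculation yields a barrier that comes to 7.5 kcal/mol. Where does the step finish? The computed balance is a reaction energy of -36.3 kcal/mol between the two end minima. A single initial conformer underlies the barrier. The potential approximates ωB97M-V in def2-TZVPD.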